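Question: for the ring closure `CC(=O)O/[CH:8]=[CH:9]\[CH:4]=[CH:6]/[CH:7]=[CH2:3]>>CC(=O)O[C@H:8]1[CH2:3][CH:7]=[CH:6][CH:4]=[CH:9]1`, how high is the barrier, and how far does the number differ among the levels applied to the optimised geometries?

Answer. One bond has to be made: C3-C8 forms, joining the methylene end C3 to C8, the carbon that bears the acetate oxygen. No bond is broken outright. Along the chain, C3-C7 drops to a single bond, C6-C4 drops to a single bond and C9-C8 drops to a single bond, while C7-C6 rises to a double bond and C4-C9 rises to a double bond. The reactant `C=C/C=C\C=C/OC(C)=O` is an open chain of six carbon atoms carrying three double bonds. The product `CC(=O)O[C@@H]1C=CC=CC1` is a six-membered carbon ring with two double bonds, and its acetate group stands on a ring carbon that now has four single bonds. The acetate group itself takes no part in the changes.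

Two things are open. How high does the saddle point lie above the reactant? What does each of the other levels give for the same quantity?

An energy needs its convention: barriers are counted from the reactant at its lowest located minimum; unless something else is named they are given in electronic energy, in the gas phase, at B3LYP-D3(BJ)/def2-SVP. The saddle point and the minima on both sides were optimised at that level, and every other level is a single point on those geometries.

At the geometry's own level the calculation finds a 33.9 kcal/mol barrier in electronic energy above the reactant at its lowest located minimum at B3LYP-D3(BJ)/def2-SVP in the gas phase. The energy of the ring relative to the chain comes out as a reaction energy of -14.7 kcal/mol in electronic energy between the separate, relaxed molecules of the two sides at B3LYP-D3(BJ)/def2-SVP in the gas phase.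

Next, the level that keeps the name of the method and changes the basis set. Here the closure has a 34.3 kcal/mol barrier in electronic energy above the reactant at its lowest located minimum at B3LYP-D3(BJ)/def2-TZVP//B3LYP-D3(BJ)/def2-SVP in the gas phase. Set against the starting value, in electronic energy in the gas phase, the change from B3LYP-D3(BJ)/def2-SVP to B3LYP-D3(BJ)/def2-TZVP//B3LYP-D3(BJ)/def2-SVP moves the barrier, counted from the reactant at its lowest located minimum, by 0.4 kcal/mol, which counts as about the same. The two sides are separated by a reaction energy of -12.7 kcal/mol in electronic energy between the separate, relaxed molecules of the two sides at B3LYP-D3(BJ)/def2-TZVP//B3LYP-D3(BJ)/def2-SVP in the gas phase.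

The third level has another method name and another basis set. The computed result is a 34.7 kcal/mol barrier in electronic energy above the reactant at its lowest located minimum at M06-2X/6-311+G(d,p)//B3LYP-D3(BJ)/def2-SVP in the gas phase. For the two sides it yields a reaction energy of -17.9 kcal/mol in electronic energy between the separate, relaxed molecules of the two sides at M06-2X/6-311+G(d,p)//B3LYP-D3(BJ)/def2-SVP in the gas phase. As for the barrier's shift against the geometry's own level, in electronic energy in the gas phase, the change from B3LYP-D3(BJ)/def2-SVP to M06-2X/6-311+G(d,p)//B3LYP-D3(BJ)/def2-SVP moves the barrier, counted from the reactant at its lowest located minimum, by 0.8 kcal/mol, which counts as about the same.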